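`CS(=O)(=O)[C:1]([CH:2]=[CH2:5])=[CH2:3].N#C[C:4]#[C:9]C#N`

The drawing of the step places a methylsulfonyl group on C1, next to the reacting atom C3, and a cyano group on each of the reacting atoms C4 and C9: `CS(=O)(=O)[C:1]([CH:2]=[CH2:5])=[CH2:3].N#C[C:4]#[C:9]C#N>>CS(=O)(=O)[C:1]1=[CH:2][CH2:5][C:4](C#N)=[C:9](C#N)[CH2:3]1`. The step drawn here, read from left to right, is a Diels-Alder reaction with an alkyne as the dienophile. The left side holds two molecules. The diene `[CH2:5]=[CH:2][C:1](=[CH2:3])S(C)(=O)=O` is a chain of four carbons in the order C3, C1, C2, C5, with a double bond between C3 and C1 and another between C2 and C5; C3 and C5 are its methylene ends, and C2 carries one hydrogen. The alkyne `N#C[C:4]#[C:9]C#N` joins C4 and C9 by its triple bond, and neither carbon carries hydrogen. The right side holds one molecule, `CS(=O)(=O)[C:1]1=[CH:2][CH2:5][C:4](C#N)=[C:9](C#N)[CH2:3]1`, with a ring of six carbons. Two bonds are new there, C5-C4 and C3-C9, and each links an end of the diene to a carbon of the alkyne. C1-C3 drops to a single bond, as does C5-C2. C2-C1 rises to a double bond in the ring. C4 and C9 are joined by a double bond in the ring. Reaction energies are differences between the separate, relaxed molecules of the two sides; electronic energies in the gas phase are used throughout; the geometries come from B3LYP-D3(BJ)/def2-SVP and stay the same at both levels. This step's reaction energy is -60.9 kcal/mol at B3LYP/def2-SVP and -68.0 kcal/mol at B3LYP-D3(BJ)/def2-SVP, a shift of -7.1 kcal/mol. For this class (121 counted steps), the median shift is -8.6 kcal/mol and eight of ten fall between -10.8 kcal/mol and -6.9 kcal/mol; among those counted, this step lies inside that span. With a further step of this class in hand, the reaction energy at B3LYP-D3(BJ)/def2-SVP is estimated as the one at B3LYP/def2-SVP less 8.6 kcal/mol, with a margin of 2.2 kcal/mol, as far as that span reaches from the median; it is the shift's spread that the margin measures: how near either level comes to the true value is another matter. On this step: -60.9 kcal/mol less 8.6 kcal/mol gives -69.5 kcal/mol; at B3LYP-D3(BJ)/def2-SVP the calculation gives -68.0 kcal/mol; 1.5 kcal/mol apart, inside the margin.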